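`[CH:6]#[N+:4][CH2-:9].CCOC(=O)/[CH:5]=[CH:2]/C`

Two bonds have to be made, C6-C5 and C9-C2, and no atom leaves either partner. C5-C2 drops to a single bond. The reaction as drawn is `[CH:6]#[N+:4][CH2-:9].CCOC(=O)/[CH:5]=[CH:2]/C>>CCOC(=O)[C@H:5]1[CH:6]=[N:4][CH2:9][C@@H:2]1C`. The step drawn here, read from left to right, is a 1,3-dipolar cycloaddition of a nitrile ylide to an alkene.

The nitrile ylide `[CH:6]#[N+:4][CH2-:9]` is a chain of three heavy atoms running from C6 through N4 to C9. C6 carries one hydrogen and a triple bond to N4, N4 bears the formal positive charge, and C9 is a methylene end with the formal negative charge. The alkene `CCOC(=O)/[CH:5]=[CH:2]/C` has its double bond between C5 and C2. C5 bears the ester group, C2 bears a methyl group, and the two groups stand trans across the double bond. The two ends of the chain are joined to the two alkene carbons: C6 goes to C5, and C9 goes to C2.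

The product `CCOC(=O)[C@H:5]1[CH:6]=[N:4][CH2:9][C@@H:2]1C` contains a five-membered ring with one nitrogen atom. Its ring atoms run C5, C6, N4, C9, C2 and back to C5. The triple bond of the nitrile ylide appears in the product as a ring double bond. C5 and C2 are stereocentres in the product, each with one hydrogen and its original substituent.

Throughout, barriers are counted from the complex of the two partners; unless something else is named they are given in electronic energy, in the gas phase, at B3LYP-D3(BJ)/def2-SVP. Likewise, the bond orders are of Wiberg's kind, in the IAO basis. Along the path the atoms to look at are C6, C5, C9 and C2. 2% into the stretch of the path in which the bonds change, the electronic energy at B3LYP-D3(BJ)/def2-SVP in the gas phase stands at 4.3 kcal/mol above the complex of the two partners; C6-C5 is 2.79 Å long (bond order 0.05), C9-C2 is 2.75 Å long (0.07).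

Where does the transition state lie? The transition state comes at 33% of the stretch of the path in which the bonds change. How high does it stand? The climb to it comes to a barrier of 8.3 kcal/mol in electronic energy above the complex of the two partners at B3LYP-D3(BJ)/def2-SVP in the gas phase. Beside that stands a barrier of 9.4 kcal/mol in electronic energy above the complex of the two partners at ωB97M-V/def2-TZVP//B3LYP-D3(BJ)/def2-SVP in the gas phase. How far have the bond changes come at the transition state? Judged by how far the bond changes have come at the transition state, 24% on average (under 40% early, over 60% late), the transition state is early; the per cent of the stretch says where it lies on the way, which is another measure. The transition state is s-cis: the non-reacting carbonyl group on C5 has its oxygen on the same side of its bond to C5 as the double bond C5-C2. Along the path the bonds change in one stage.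

How long are C6-C5 and C9-C2 towards the close of the stretch? 97% into the stretch of the path in which the bonds change, the electronic energy at B3LYP-D3(BJ)/def2-SVP in the gas phase stands at 49.5 kcal/mol below the complex of the two partners; C6-C5 is 1.73 Å long (bond order 0.87), C9-C2 is 1.62 Å long (0.95). At 97% of that stretch the path is not yet at its end: the energy there lies 10.6 kcal/mol above the minimum at the product end of the path. The calculation gives a -60.1 kcal/mol reaction energy in electronic energy between the minima at the two ends of the path at B3LYP-D3(BJ)/def2-SVP in the gas phase. For steps of this kind the more reliable ωB97M-V/def2-TZVP puts the reaction energy about 8 kcal/mol lower than B3LYP-D3(BJ)/def2-SVP does, which would make it about -68 kcal/mol for this step.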